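The question is how high the barrier of the step `[CH:6]#[N+:1][CH2-:9].c1cncc([C:3]#[CH:8])c1>>c1cncc([C:3]2=[CH:8][CH2:9][N:1]=[CH:6]2)c1` stands at each of three levels of theory, and how far its value differs from level to level.

Two bonds have to be made, C6-C3 and C9-C8, and no bond has to be broken outright. C3-C8 and N1-C6 are each drawn as a triple bond on the left and as a double bond on the right. C6 is the CH end of the ylide and C9 is its methylene end, with N1 between them. C3 is the alkyne carbon that bears the pyridine ring, and C8 is the terminal alkyne carbon with its hydrogen. So C6 ends up joined to the substituted alkyne carbon and C9 to the terminal one. The formal charges of the ylide, plus on N1 and minus on C9, are gone in the product, which is drawn neutral. The drawn product holds a new five-membered ring with one nitrogen in it. Walking round that ring by the labels gives C3, C8, C9, N1, C6 and back to C3.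

The step drawn here, read from left to right, is a 1,3-dipolar cycloaddition of a nitrile ylide to an alkyne.

The structures of the saddle point and of the minima on both sides were optimised at B3LYP-D3(BJ)/def2-SVP in the gas phase. The levels M06-2X/6-31G(d) and ωB97X-D/def2-SVP enter as single points on those structures. Three things stay open. What does each single-point level do to the barrier, measured from the level of the geometry? What value does the barrier take at each level? And what energy does the whole step carry?

What follows is electronic energy at B3LYP-D3(BJ)/def2-SVP in the gas phase, with each barrier counted from the separated molecules, wherever nothing else is named.

For the first of the two single-point levels, with B3LYP-D3(BJ)/def2-SVP as the reference, M06-2X/6-31G(d)//B3LYP-D3(BJ)/def2-SVP moves the barrier, counted from the separated molecules, by no more than 0.8 kcal/mol, in electronic energy in the gas phase: the two values count as about the same. Turning to the second single-point level, with B3LYP-D3(BJ)/def2-SVP as the reference, ωB97X-D/def2-SVP//B3LYP-D3(BJ)/def2-SVP gives a barrier, counted from the separated molecules, that is 2.2 kcal/mol higher, in electronic energy in the gas phase.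

How high does the saddle point stand at each level? Keeping the structures of the saddle point and of the minima on both sides as B3LYP-D3(BJ)/def2-SVP gave them, the barrier in electronic energy above the separated molecules in the gas phase is 6.5 kcal/mol at B3LYP-D3(BJ)/def2-SVP, 7.3 kcal/mol at M06-2X/6-31G(d) and 8.7 kcal/mol at ωB97X-D/def2-SVP.

Now the two sides of the step, each molecule relaxed on its own. Computed for the whole step, the first figure is a reaction energy of -91.9 kcal/mol in electronic energy between the separate, relaxed molecules of the two sides at B3LYP-D3(BJ)/def2-SVP in the gas phase. Then comes a reaction energy of -98.7 kcal/mol in electronic energy between the separate, relaxed molecules of the two sides at M06-2X/6-31G(d)//B3LYP-D3(BJ)/def2-SVP in the gas phase. The last of the three is a reaction energy of -99.7 kcal/mol in electronic energy between the separate, relaxed molecules of the two sides at ωB97X-D/def2-SVP//B3LYP-D3(BJ)/def2-SVP in the gas phase.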